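On seeing the two structures, the forecaster thought of a cycloaddition in a single transition state, in which the four ring carbons of the bromofuran would act as the diene and the double bond of the nitroalkene would act as the two-carbon partner. To fix the names used below, partner A is `Br[c:6]1[cH:3][cH:1]o[cH:9]1`, which bears C1, C3, C6 and C9, and partner B is `C/[CH:2]=[CH:4]/[N+](=O)[O-]`, which bears C2 and C4. As drawn, the bromine stands on C6, next to the ring terminus C9, and the ring oxygen joins C9 to C1. In partner B the methyl group stands on C2 and the nitro group on C4. The reaction is `Br[c:6]1[cH:3][cH:1]o[cH:9]1.C/[CH:2]=[CH:4]/[N+](=O)[O-]>>C[C@H:2]1[C@H:9]2O[C@H:1]([CH:3]=[C:6]2Br)[C@@H:4]1[N+](=O)[O-]`. C1-C4 forms and C9-C2 forms, and the product is a bicycle bridged by the oxygen atom.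

The forecaster reasoned that the nitro group would polarise the alkene, so that C2 should be its electrophilic carbon and C4 should take the developing negative charge. It reasoned that the bromine on C6 would donate toward the neighbouring C9, so that C9 should be the more nucleophilic end of the diene. From this the forecaster expected an unequal pair of forming bonds at the transition state, with C9-C2 expected to be the shorter and C1-C4 expected to be the longer.

For the barrier, the forecaster weighed opposing influences. It expected the loss of the furan's cyclic stabilisation and the inductive pull of bromine to push the barrier up. The nitro group was expected to pull it down, and the methyl group was thought to add a small cost. For the position of the transition state, the forecaster argued that the new bonds would stand at unlike stages of their making there. The forecaster concluded that the transition state should lie midway between reactants and product.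

Now to the calculation, beginning with the geometry. In it the path has a single stage, and the reacting atoms form a ring of six atoms in an endo transition state. The optimised saddle point has C1-C4 at 2.35 Å at the transition state. For this contact, the forecast of 2.50 Å for C1-C4 was 0.15 Å too long, which counts as a hit. The other forming bond appears as C9-C2 at 1.95 Å. The forecast of 2.12 Å for C9-C2 was 0.17 Å too long. For scale, the finished bicycle shows C1-C4 at 1.58 Å at the product end of the path and C9-C2 at 1.57 Å.

How far each bond has come is a matter of bond orders. Here bond orders are Wiberg bond orders in the IAO basis and charges are IAO charges, at B3LYP-D3(BJ)/def2-SVP. By this count C1-C4 has made 32% of its change in bond order at the transition state, and C9-C2 has made 56% of its change in bond order. The diene and the alkene respond as well: the calculation finds a C3-C6 bond order of 1.50, a C1-C3 bond order of 1.34 and a C6-C9 bond order of 1.22. The former alkene bond is left with a C4-C2 bond order of 1.34. The evenness of all these changes is expressed by a synchronicity of 0.73 at the transition state. Charge moves between the molecules too, since partner A has given up 0.21 e of charge at the transition state. The frontier orbitals can be set beside this: the gap from the HOMO of partner B to the LUMO of partner A at B3LYP-D3(BJ)/def2-SVP, 7.8 eV, is larger than the gap from the HOMO of partner A to the LUMO of partner B at B3LYP-D3(BJ)/def2-SVP, 4.1 eV. Over both new bonds, on average the two forming bonds stand at 44% of their change in bond order at the transition state. On the place of the saddle point along the path, the blind forecast that the transition state would be central holds: the transition state is central.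

The energies remain. Throughout, energies are given in electronic energy at ωB97M-V/def2-TZVP//B3LYP-D3(BJ)/def2-SVP in the gas phase, unless something else is named, and a barrier is counted from the separated molecules. The products are reached with a reaction energy in electronic energy between the separate, relaxed molecules of the two sides at ωB97M-V/def2-TZVP//B3LYP-D3(BJ)/def2-SVP in the gas phase that comes to -16.9 kcal/mol. The climb to the saddle point comes out as a 16.9 kcal/mol barrier in electronic energy above the separated molecules at ωB97M-V/def2-TZVP//B3LYP-D3(BJ)/def2-SVP in the gas phase. Against that figure, the blind forecast of 18.0 kcal/mol for the barrier in electronic energy above the separated molecules at ωB97M-V/def2-TZVP//B3LYP-D3(BJ)/def2-SVP in the gas phase was 1.1 kcal/mol too high, which counts as a hit.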